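Trifluoromethyl member: `C[c:2]1[cH:5][cH:1]c(=O)o[cH:4]1.FC(F)(F)[C:7]#[CH:6]>>C[C:2]1=[CH:5][C@@H:1]2C(=O)O[C@H:4]1[CH:6]=[C:7]2C(F)(F)F`. Bromo member: `C[c:2]1[cH:5][cH:1]c(=O)o[cH:4]1.Br[C:7]#[CH:6]>>C[C:2]1=[CH:5][C@H:1]2C(=O)O[C@@H:4]1[CH:6]=[C:7]2Br`. The pair shown is made of two reactions of a single class: from left to right as drawn, a Diels-Alder reaction of a 2-pyrone with an alkyne each time.

Same in both: the methyl pyrone on the left-hand side. Its ring is six-membered and carries the methyl group on one carbon. By label, the ring runs from C2, the methyl carbon, through C5 and C1 to the carbonyl carbon, then the ring oxygen, then C4 and back to C2. Beside the pyrone stands a terminal alkyne: C6 carries hydrogen, C7 carries the group. In the trifluoromethyl member that group is trifluoromethyl, in the bromo member it is bromo, and that is the one change between the two reactions. The right-hand side of each is one bicyclic molecule. It has two bonds that the left-hand side lacks: C1-C7 and C4-C6 form, in both members. No link between two atoms is gone. Drawn with alternating double bonds, the pyrone has C1-C5 and C2-C4 double; these drop to single bonds, and C5-C2 rises to a double bond. C7-C6 goes from triple to double. The changed group sits directly on C7 on both sides: on the left on an alkyne carbon, on the right on a ring carbon bonded to C1 and double-bonded to C6.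

Two reaction energies within 1.0 kcal/mol of each other are too close to call; otherwise the more negative one is named as the lower; the structures of reactants and products were optimised once, at B3LYP-D3(BJ)/def2-SVP, and both levels use them; either member's reaction energy is a difference between the separate, relaxed molecules of the two sides: right-hand side less left-hand side; gas phase and electronic energy are common to the four reaction energies. At B3LYP/def2-SVP the reaction energy of the trifluoromethyl member is -38.1 kcal/mol and that of the bromo member -36.8 kcal/mol: the trifluoromethyl member is lower in reaction energy by 1.3 kcal/mol. Taken at B3LYP-D3(BJ)/def2-SVP, the reaction energy is -45.9 kcal/mol in the trifluoromethyl member's case and -44.7 kcal/mol in the bromo member's; the difference comes to 1.2 kcal/mol, and the lower value belongs to the trifluoromethyl member. The bromo member's reaction energy less the trifluoromethyl member's equals the energy of an exchange on paper, in which the bromo member's reaction runs forwards and the trifluoromethyl member's backwards. Between B3LYP/def2-SVP and B3LYP-D3(BJ)/def2-SVP the shifts in reaction energy are -7.8 kcal/mol for the trifluoromethyl member, -7.9 kcal/mol for the bromo member; that takes the difference from +1.3 kcal/mol to +1.2 kcal/mol: a change of 0.1 kcal/mol. From 315 reactions of this class 533 pairs were formed and counted: the median sizes are 8.9 kcal/mol for the shift of a reaction energy and 1.1 kcal/mol for the change of a difference; in eight pairs out of ten the change stays at 2.3 kcal/mol or less; ranking is possible at B3LYP/def2-SVP for 419 pairs: at B3LYP-D3(BJ)/def2-SVP the ranking comes out the same in 364, opposite in 4, too close to call in 51; that count includes this pair. In the case of one more pair from this class, the difference at B3LYP/def2-SVP is kept as the estimate at B3LYP-D3(BJ)/def2-SVP, with 2.3 kcal/mol either way covering eight cases out of ten; of the 419 ranked pairs the ranking survives in 364; for a single reaction energy the median shift is 8.9 kcal/mol, two times the difference's 1.1 kcal/mol or more; the counts compare one setting with the other and give no verdict on either level. The rule, applied to this pair, misses by 0.1 kcal/mol, within the 2.3 kcal/mol allowed; the ranking is the same both times: the trifluoromethyl member lies lower at B3LYP/def2-SVP and at B3LYP-D3(BJ)/def2-SVP.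

How often such an estimate holds was counted on some computed cases of the class; for further cases it may hold less often.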